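The forecaster could see the two drawn structures, the list of bonds that change, and the method and medium; no computed number was in view. The reactant is `C#[C:2][C:3](=O)[N:7]=[C:8]=N` and the product is `[H]/N=[C:8](/[C:2]#C)[N:7]=[C:3]=O`. Read off the drawings, the ethynyl carbon C2 sits on the carbonyl carbon C3 in the reactant and on C8 in the product. C3-C2 breaks and C8-C2 forms. N7 is bonded to both C3 and C8 on either side of the arrow, so the reacting atoms C2, C3, N7 and C8 make a ring of four atoms at the saddle point.

The forecaster reasoned that the ethynyl group should be a good migrating group, since its pi system could reach both C3 and C8 at once. It reasoned that the carbon left behind would become part of an isocyanate, and that this should cushion the breaking of the old bond. The forecaster held that the carbodiimide carbon should accept a new carbon at small cost. From these three points it expected a moderate barrier for a four-centre shift. The forecaster judged that the two sides should lie close in energy. It therefore expected a central transition state with two partial carbon-carbon bonds of similar length, and it guessed the new bond would be marginally the longer one. Both bonds were expected to be stretched a good deal beyond an ordinary single bond.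

Now the calculation, geometry to begin with. The saddle point shows lengths of 1.80 Å for C8-C2 and 1.70 Å for C3-C2 at the transition state. A word on the bookkeeping for what comes next: the charges are IAO charges and the bond orders are of Wiberg's kind, in the IAO basis, at B3LYP-D3(BJ)/def2-SVP on the data set's geometries. The calculation gives a bond order of 0.52 for C8-C2 at the transition state and a bond order of 0.63 for C3-C2. On how far each has come: C8-C2 stands at 49% of its change in bond order, and C3-C2 stands at 40% of its change in bond order. The two bonds to N7 are the other sides of the ring, and the calculation gives a bond order of 1.31 for C3-N7 and a bond order of 1.25 for N7-C8. The charges on the three ring carbons come out as a charge of -0.17 e on C2, a charge of 0.49 e on C3 and a charge of 0.38 e on C8.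

How high is the climb? For what follows, energies are given in electronic energy at B3LYP-D3/TZVP in the gas phase, unless something else is named, and a barrier is counted from the reactant as the data set optimised it on its own. The energies are the RGD1 data set's own, at B3LYP-D3/TZVP; the set assigned the saddle point to this reaction with a trained classifier and reports no path followed from it at a DFT level; bond orders and charges are ours, at B3LYP-D3(BJ)/def2-SVP on the data set's geometries. The calculation gives a barrier of 53.1 kcal/mol in electronic energy at B3LYP-D3/TZVP in the gas phase (above the reactant as the data set optimised it on its own). Between the two sides it gives a reaction energy of -9.3 kcal/mol in electronic energy at B3LYP-D3/TZVP in the gas phase (between the molecules of the two sides, each as the data set optimised it on its own). At this level the calculation puts the product further below the reactant than the forecaster's guess of two sides close in energy suggested. For the way back it gives a reverse barrier of 62.4 kcal/mol in electronic energy at B3LYP-D3/TZVP in the gas phase (above the product as the data set optimised it on its own).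

The verdicts, item by item. On the barrier: the blind forecast of 27.0 kcal/mol for the barrier in electronic energy at B3LYP-D3/TZVP in the gas phase (above the reactant as the data set optimised it on its own) came out 26.1 kcal/mol too low. On the new bond: the blind forecast of 2.02 Å for C8-C2 at the transition state came out 0.22 Å too long. On the old bond: the forecast of 1.97 Å for C3-C2 came out 0.27 Å too long. On the position of the saddle point: the blind forecast that the transition state would be central holds: this is a central transition state.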